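Nothing can be claimed before the drawing is read: `N#Cc1cccc([C:4]#[N+:9][O-:3])c1.CS[C:2]#[C:8]C>>CS[c:2]1[c:4](-c2cccc(C#N)c2)[n:9][o:3][c:8]1C`. C4 carries a benzene ring with a cyano group in its meta position, and N9 and O3 stand next to C4 in the chain of three atoms. On the alkyne, C2 carries a methylthio group through its sulfur and C8 carries a methyl group. Two bonds form as drawn, C4-C2 and O3-C8. The product has a five-membered ring of C2, C4, N9, O3 and C8, with the methylthio group beside the benzene ring and the methyl group on the carbon bonded to O3.

As drawn, from left to right, this step is a 1,3-dipolar cycloaddition of a nitrile oxide to an alkyne.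

The drawing leaves the energies open. How high is the barrier, what separates the two sides, and how far do those numbers differ from level to level? A level has to be named before any of this can be asked. The saddle point, where the reacting atoms form a ring of five atoms, and the minima on both sides were optimised at B3LYP-D3(BJ)/def2-SVP; every other level here is a single point on those structures.

Unless something else is named, barriers are counted from the separated molecules and given in electronic energy, in the gas phase, at B3LYP-D3(BJ)/def2-SVP. The calculation finds a barrier that comes to 9.7 kcal/mol above the separated molecules, in electronic energy at B3LYP-D3(BJ)/def2-SVP in the gas phase. For the whole step there is a reaction energy of -83.0 kcal/mol between the separate, relaxed molecules of the two sides, in electronic energy at B3LYP-D3(BJ)/def2-SVP in the gas phase.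

What happens to these numbers with another basis set? B3LYP-D3(BJ)/6-31G(d) keeps the functional of the geometry's level. Here the saddle point stands at a barrier that comes to 8.1 kcal/mol above the separated molecules, in electronic energy at B3LYP-D3(BJ)/6-31G(d)//B3LYP-D3(BJ)/def2-SVP in the gas phase. The two sides are separated by a reaction energy of -86.2 kcal/mol between the separate, relaxed molecules of the two sides, in electronic energy at B3LYP-D3(BJ)/6-31G(d)//B3LYP-D3(BJ)/def2-SVP in the gas phase. Set against B3LYP-D3(BJ)/def2-SVP, B3LYP-D3(BJ)/6-31G(d)//B3LYP-D3(BJ)/def2-SVP lowers the barrier, counted from the separated molecules, by 1.6 kcal/mol; both barriers are in electronic energy in the gas phase.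

And with a different functional and a different basis set at once? Take PBE0-D3(BJ)/def2-TZVP. This single point yields a barrier that comes to 12.5 kcal/mol above the separated molecules, in electronic energy at PBE0-D3(BJ)/def2-TZVP//B3LYP-D3(BJ)/def2-SVP in the gas phase. For the two sides it yields a reaction energy of -85.2 kcal/mol between the separate, relaxed molecules of the two sides, in electronic energy at PBE0-D3(BJ)/def2-TZVP//B3LYP-D3(BJ)/def2-SVP in the gas phase. Set against B3LYP-D3(BJ)/def2-SVP, PBE0-D3(BJ)/def2-TZVP//B3LYP-D3(BJ)/def2-SVP raises the barrier, counted from the separated molecules, by 2.8 kcal/mol; both barriers are in electronic energy in the gas phase.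

One level remains to be asked, ωB97M-V/def2-TZVP. On the same structures there is a barrier that comes to 13.6 kcal/mol above the separated molecules, in electronic energy at ωB97M-V/def2-TZVP//B3LYP-D3(BJ)/def2-SVP in the gas phase. The whole step comes with a reaction energy of -86.5 kcal/mol between the separate, relaxed molecules of the two sides, in electronic energy at ωB97M-V/def2-TZVP//B3LYP-D3(BJ)/def2-SVP in the gas phase. Set against B3LYP-D3(BJ)/def2-SVP, ωB97M-V/def2-TZVP//B3LYP-D3(BJ)/def2-SVP raises the barrier, counted from the separated molecules, by 3.9 kcal/mol; both barriers are in electronic energy in the gas phase.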